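The forecaster could see the structures, the bonds that change, the level of theory and the medium. It could see no number of the calculation. The step it was shown is `FC(F)/[CH:3]=[CH:6]/[O:5][CH2:1][C:8]#[CH:9]>>FC(F)[C@@H:3]([CH:9]=[C:8]=[CH2:1])[CH:6]=[O:5]`.

As drawn, from left to right, this step is a propargyl Claisen-type [3,3]-sigmatropic rearrangement to an allene.

What do the structures show? In the reactant O5 carries two groups. On one side stands C6, which is double bonded to C3, and C3 bears the difluoromethyl group. On the other side stands the methylene carbon C1, which is joined to the alkyne carbons C8 and C9. Read along the chain, C3, C6, O5, C1, C8 and C9 make six atoms, so a new bond between the two ends closes a ring of six atoms. C3-C9 forms and O5-C1 breaks. C6-O5 rises to a double bond, which gives the aldehyde, and C3-C6 drops to a single bond. C1-C8 gains double-bond character and C8-C9 drops to a double bond, so C9, C8 and C1 make up the allene.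

How high should the barrier be? The forecaster argued from the parent ether. It reasoned that the linear alkyne would have to bend to reach C3, and it thought that this would add a little to the barrier. The difluoromethyl group should weakly destabilise positive character at C3, and it should also stabilise the partial anionic character of the enolate-like fragment. The forecaster concluded that these effects would roughly cancel, and it expected a barrier close to that of the parent ether.

How long should the two reacting bonds be? The forecaster expected O5-C1 to be stretched at the transition state. It expected C3-C9 to be longer than that, because a vinyl terminus would there meet a terminal alkyne carbon that would need to bend.

And where should the saddle point lie? The forecaster pictured a rather synchronous transition state. It concluded that the saddle point would be central and would resemble neither reactant nor product.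

Now the barrier itself. The level is B3LYP-D3(BJ)/def2-TZVP//B3LYP-D3(BJ)/def2-SVP in the gas phase and the energies are given in electronic energy, unless something else is named; a barrier is counted from the reactant at its lowest located minimum. For this step the calculation gives a 28.0 kcal/mol barrier in electronic energy above the reactant at its lowest located minimum at B3LYP-D3(BJ)/def2-TZVP//B3LYP-D3(BJ)/def2-SVP in the gas phase. The blind forecast of 30.0 kcal/mol for the barrier in electronic energy above the reactant at its lowest located minimum at B3LYP-D3(BJ)/def2-TZVP//B3LYP-D3(BJ)/def2-SVP in the gas phase lies 2.0 kcal/mol over the calculated value and counts as a hit. The two sides of the step differ by a reaction energy of -20.3 kcal/mol in electronic energy between the separate, relaxed molecules of the two sides at B3LYP-D3(BJ)/def2-TZVP//B3LYP-D3(BJ)/def2-SVP in the gas phase.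

What of the lengths? The finished new bond has a C3-C9 distance of 1.51 Å at the product end of the path, and the optimised saddle point has a C3-C9 distance of 2.18 Å at the transition state. The forecast of 2.25 Å for C3-C9 is 0.07 Å longer than the calculated value and counts as a hit. The bond that breaks shows an O5-C1 distance of 1.42 Å at the reactant end of the path and an O5-C1 distance of 1.80 Å at the transition state. The forecast of 1.92 Å for O5-C1 is 0.12 Å longer than the calculated value and counts as a hit.

What motion carries the molecule across the saddle point? The optimised structure has a single imaginary frequency of 523i cm-1. C3-C9 makes up 41% of the stretching of the two forming and breaking bonds in the imaginary mode, and O5-C1 makes up 59% of the stretching of the two forming and breaking bonds in the imaginary mode. The path runs in one stage.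

Where, then, does the saddle point stand between the two ends? The bond orders are of Wiberg's kind, in the IAO basis and the charges are IAO charges, at B3LYP-D3(BJ)/def2-SVP. The two reacting bonds carry a bond order of 0.33 for C3-C9 at the transition state and a bond order of 0.52 for O5-C1. On the side of the aldehyde stand a bond order of 1.37 for C6-O5 and a bond order of 1.47 for C3-C6. On the side of the allene stand a bond order of 1.36 for C1-C8 and a bond order of 2.44 for C8-C9. At one end of the breaking bond, O5 shows a charge of -0.31 e on O5 at the reactant end of the path and a charge of -0.39 e on O5 at the transition state. At its other end, C1 shows a charge of -0.05 e on C1 at the reactant end of the path and a charge of -0.11 e on C1 at the transition state. C3-C9 stands at 34% of its change in bond order, and O5-C1 stands at 45% of its change in bond order. The two forming and breaking bonds have made 39% of their change in bond order on average. The blind forecast that the transition state would be central does not hold: the saddle point is early.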